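The groups on the reacting atoms can be read straight off the two molecules on the left of the drawing: `FC(F)[C:3]#[N+:5][S-:8].C/[CH:6]=[N:1]/c1ccccc1>>C[C@@H:6]1[S:8][N:5]=[C:3](C(F)F)[N:1]1c1ccccc1`. As drawn, from left to right, this step is a 1,3-dipolar cycloaddition of a nitrile sulfide to an imine.

The nitrile sulfide is an open chain: C3 is triply bonded to N5, and S8 is bonded to N5. As drawn, N5 carries a formal plus charge and S8 a formal minus charge. C3 bears a difluoromethyl group, a carbon with two fluorines and one hydrogen. The imine partner has a double bond between C6 and N1. C6 bears a methyl group and one hydrogen, and N1 bears a phenyl ring.

The right side of the drawing is a single molecule, a five-membered ring of C6, S8, N5, C3 and N1, and it has no formal charges. Two bonds are new on this side. C3-N1 forms, joining the nitrile carbon to the imine nitrogen. S8-C6 forms, joining the sulfur to the imine carbon. No bond is broken outright as drawn, and every atom of both reactants is present in the product. N1-C6 drops to a single bond. C3-N5, triple on the left, is drawn double on the right. N1 now has three carbon neighbours: C3, C6 and a carbon of the phenyl ring. C6 has four different neighbours, namely S8, N1, the methyl carbon and its hydrogen, and the product is drawn as one stereoisomer at that centre.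

A reaction energy is the difference between the separate, relaxed molecules of the two sides; the geometries come from B3LYP-D3(BJ)/def2-SVP and stay the same at both levels; electronic energies in the gas phase are used throughout. The reaction energy of this step is -48.2 kcal/mol at M06-2X/def2-TZVP, -53.4 kcal/mol at ωB97M-V/def2-TZVP, a shift of -5.2 kcal/mol. In this class, with 69 steps counted, the median shift is -4.5 kcal/mol and eight of ten fall between -5.3 kcal/mol and -3.7 kcal/mol; this step is among those counted and lies inside that span. Given a further step of the class, take 4.5 kcal/mol off its reaction energy at M06-2X/def2-TZVP to estimate the one at ωB97M-V/def2-TZVP, with a margin of 0.8 kcal/mol, that span's farthest reach from its median; such a margin covers the move from one level to the other and says nothing of the error left at the second. On this step: -48.2 kcal/mol less 4.5 kcal/mol gives -52.7 kcal/mol; the value computed at ωB97M-V/def2-TZVP is -53.4 kcal/mol, 0.7 kcal/mol away, inside the margin.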